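`c1coc(/[N:2]=[CH:9]/[CH:3]=[CH:1]\[CH3:8])c1`

I start with what is drawn. A furan ring sits on N2, joined through its carbon next to the ring oxygen. N2 is doubly bonded to C9. C9 carries one hydrogen and is joined to C3. C3 is doubly bonded to C1. C1 carries the methyl carbon C8, and C8 holds H8. Here is the step: `c1coc(/[N:2]=[CH:9]/[CH:3]=[CH:1]\[CH3:8])c1>>c1coc([NH:2]/[CH:9]=[CH:3]\[CH:1]=[CH2:8])c1`. As drawn, from left to right, this step is a [1,5] sigmatropic shift of hydrogen from a methyl group, cis to the imine carbon and facing the lone pair of nitrogen, to the nitrogen of a 1-azadiene, giving a dienamine.

Now the bookkeeping. H8-N2 forms. H8-C8 breaks. C8-C1 rises to a double bond. C3-C9 rises to a double bond. C1-C3 drops to a single bond. C9-N2 drops to a single bond. N2 ends with three neighbours: the furan ring, C9 and the former H8.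

What would one expect from these structures? The forecaster reasoned that the hydrogen would sit roughly midway between C8 and N2 at the transition state. It expected that the transition state would lie near the middle of the path. It reasoned that the breaking and the forming would progress together. It expected a single saddle point and a path in one stage. The forecaster thought that nitrogen would be a good acceptor for the hydrogen. It thought that the strong bond from the methyl carbon to H8 would still make the shift demanding. It guessed a figure for the barrier from that.

Now to the calculation. Two conventions come first. Energies are given in electronic energy at B3LYP-D3(BJ)/def2-SVP in the gas phase and a barrier is counted from the minimum at the reactant end of the path, unless something else is named. Also, by bond order is meant the Wiberg bond order in the IAO basis.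

I follow H8 between C8 and N2. 4% into the stretch of the path in which the bonds change, the electronic energy at B3LYP-D3(BJ)/def2-SVP in the gas phase stands at 9.7 kcal/mol above the minimum at the reactant end of the path; H8-N2 is 1.89 Å long (bond order 0.05), H8-C8 is 1.10 Å long (0.88).

Where does the transition state lie? The transition state is reached at 44% of the stretch of the path in which the bonds change. For its position, the blind forecast that the transition state would be central holds: early or late is judged here by the bond orders: on average the two forming and breaking bonds have come 53% of their way at the transition state (early under 40%, late over 60%), which makes it central; the place on the way, in per cent of the stretch, is a second measure. How far along are H8-C8 and H8-N2 at that point? At the transition state, H8-C8 and H8-N2 are about equally far along. I mark each bond on the stretch. H8-C8 has made half of its change by 42% of the stretch of the path in which the bonds change, and H8-N2 has made half of its change by 44% of that stretch. On their sequence, the blind forecast that the two bonds would change together along the path is left without a verdict here.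

How high is the climb to that point? The calculation gives a 30.8 kcal/mol barrier at ωB97M-V/def2-TZVP//B3LYP-D3(BJ)/def2-SVP in the gas phase, in electronic energy, above the minimum at the reactant end of the path. Next to it stands a 28.2 kcal/mol barrier at B3LYP-D3(BJ)/def2-SVP in the gas phase, in electronic energy, above the minimum at the reactant end of the path. The blind forecast of 32.0 kcal/mol for the barrier in electronic energy above the minimum at the reactant end of the path at B3LYP-D3(BJ)/def2-SVP in the gas phase came out 3.8 kcal/mol too high.

I check the shape of the whole profile. The blind forecast that the path would run in one stage holds: the path runs in one stage.

Now H8 on the far side of the saddle, between N2 and C8. 98% into the stretch of the path in which the bonds change, the electronic energy at B3LYP-D3(BJ)/def2-SVP in the gas phase stands at 12.4 kcal/mol above the minimum at the reactant end of the path; H8-N2 is 1.02 Å long (bond order 0.82), H8-C8 is 1.93 Å long (0.05). Then, from the point at 98% of that stretch the energy has 6.4 kcal/mol yet to fall to the minimum at the product end of the path. The calculation gives a 6.0 kcal/mol reaction energy at B3LYP-D3(BJ)/def2-SVP in the gas phase, in electronic energy, between the minima at the two ends of the path.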